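`[H]/N=[CH:1]\[C:9](N)=O.N[NH2:4]`

C1 carries one hydrogen and a double bond to an imine nitrogen, itself drawn with a hydrogen, and it is bonded directly to C9. C9 is the carbonyl carbon of a primary amide group: it bears a doubly bonded oxygen, an amino group and no hydrogen. The other molecule is hydrazine, whose N4 bears H4, one further hydrogen and an amino group. The reaction as drawn is `[H]/N=[CH:1]\[C:9](N)=O.N[NH2:4]>>N[CH:9]=O.[H]/N=[CH:1]\[NH:4]N`.

What changes in this step is this: a carbon-hydrogen bond forms, a carbon-nitrogen bond forms, a carbon-carbon bond breaks and a hydrogen-nitrogen bond breaks; the class of this step holds steps that start from two molecules, taken from a public data set and computed anew, that share one pattern of such changes with it. In the steps of one class the same bonds change and the same ones share an atom; the members have at most 10 non-hydrogen atoms.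

Which bonds change between these atoms? N4 bonds to C1, and C1-N4 is a new bond. C9-C1 breaks, and the two carbons of the amide molecule part. N4-H4 breaks, and H4 goes to the amide carbon, where C9-H4 forms.

What do the reacting atoms make at the saddle point? C1, C9, H4 and N4 form a ring of four atoms.

What is new in the products? C9 bears the former H4 where it bore C1, and the molecule is formamide, `N[CH:9]=O`. C1 bears N4 where it bore C9, in `[H]/N=[CH:1]\[NH:4]N`, and N4 now has one hydrogen beside its amino group.

Gas phase, electronic energies, barriers from the separated molecules; the geometries come from B3LYP-D3(BJ)/def2-SVP.

The barrier of this step: 61.5 kcal/mol at M06-2X/def2-TZVP; 61.6 kcal/mol at ωB97M-V/def2-TZVP; the move, +0.1 kcal/mol. The class's own record, 90 steps computed alike: a median move of +0.6 kcal/mol, eight of ten from +0.1 kcal/mol to +1.1 kcal/mol: this step lies at the lower edge of that span. What carries over to a next step computed alike is the barrier at M06-2X/def2-TZVP plus the class's median, with an allowance of 0.5 kcal/mol, as an estimate of the barrier at ωB97M-V/def2-TZVP: eight of ten or more of the counted steps lay inside. This step itself: 61.5 kcal/mol at M06-2X/def2-TZVP against 61.6 kcal/mol at ωB97M-V/def2-TZVP, 0.1 kcal/mol apart; with the median added 62.1 kcal/mol, 0.5 kcal/mol apart: within the allowance; for this one step adding the median widens the miss. The 90 steps counted include this step.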